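`C=C(C)/[C:9](O)=[C:6](\[NH2:1])[CH3:2]`

Look at the two carbons at the centre of the reactant as drawn, and you will see what each one carries. C6 and C9 share a double bond. C6 bears an amino group, with N1 as its nitrogen, and a methyl group, with C2 as its carbon. C9 bears a hydroxyl group and an isopropenyl group. Here is the step: `C=C(C)/[C:9](O)=[C:6](\[NH2:1])[CH3:2]>>C=C(C)[C:9](O)([C-:6]=[NH2+:1])[CH3:2]`. The steps of its class are taken from two public data sets and computed anew: those in which the same pattern of bonds between the same elements forms, breaks and changes in order.

What is the molecule on the left? It is an open-chain enol and enamine in one, since the hydroxyl group and the amino group stand on the two ends of the same carbon-carbon double bond. The isopropenyl group brings a second carbon-carbon double bond, joined to C9 through its central carbon, and you will find that this one stays as drawn.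

Which bonds change? Follow C2 across the arrow. On the left you find it bonded to C6, and on the right to C9, so the methyl group has shifted between two neighbouring carbons. C2-C6 breaks and C2-C9 forms. C9-C6 drops to a single bond, and C6-N1 rises to a double bond.

What is new in the product? C9 now bears four groups: the hydroxyl, the isopropenyl, the methyl and C6. C6 has only two neighbours, C9 and N1, and carries a formal negative charge, while N1 keeps its two hydrogens and carries a formal positive charge.

And the saddle point? There C2, C6 and C9 form a three-membered ring, and C6-N1 lies outside it.

Electronic energies in the gas phase, barriers from the minimum at the reactant end of the path; both levels on geometries from B3LYP-D3(BJ)/def2-SVP. Between M06-2X/def2-TZVP and ωB97M-V/def2-TZVP this step's barrier moves by -1.7 kcal/mol: from 75.5 kcal/mol to 73.8 kcal/mol. The class's own record, 116 steps computed alike: a median move of -0.3 kcal/mol, eight of ten from -1.1 kcal/mol to +0.6 kcal/mol: this step lies under the lower end of that span. The class's median move, -0.3 kcal/mol, is small: what counts on a next step of this class computed alike is the allowance: the barrier at M06-2X/def2-TZVP with the median added came within 0.9 kcal/mol of the barrier at ωB97M-V/def2-TZVP in eight of ten or more of these steps. For this step the sum is 75.2 kcal/mol and the barrier at ωB97M-V/def2-TZVP 73.8 kcal/mol: 1.4 kcal/mol apart, outside the allowance; taken as it is, the barrier at M06-2X/def2-TZVP misses that at ωB97M-V/def2-TZVP by 1.7 kcal/mol; this step is one of the 116 steps counted.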